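`C/[N:8]=[CH:3]/[CH:5]=[C:6](/c1c(F)c(F)c(F)c(F)c1F)[O:9][C:4](C)=O>>C[N:8](/[CH:3]=[CH:5]\[C:6](c1c(F)c(F)c(F)c(F)c1F)=[O:9])[C:4](C)=O`

`C/[N:8]=[CH:3]/[CH:5]=[C:6](/c1cccc(F)c1)[O:9][C:4](C)=O>>C[N:8](/[CH:3]=[CH:5]\[C:6](c1cccc(F)c1)=[O:9])[C:4](C)=O`

As drawn, from left to right, either reaction is a 1,5-shift of an acyl group from oxygen to nitrogen.

Both reactions run along the same chain of five atoms: N8, C3, C5, C6 and O9. In each starting molecule, N8 carries a methyl group and is double-bonded to C3, C3 is singly bonded to C5, and C5 is double-bonded to C6. C6 bears O9, and O9 carries an acetyl group through its carbonyl carbon, C4. Each reactant is an enol acetate with an imine at the other end of the chain. The acetyl group changes place: N8-C4 forms and O9-C4 breaks, in the same step. The chain rearranges its bonds to suit: C3-C5 rises to a double bond, C6-O9 rises to a double bond, N8-C3 drops to a single bond and C5-C6 drops to a single bond.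

The one change between the two reactions is the aryl ring on C6. In the pentafluorophenyl member, fluorine stands on all five open ring positions. In the 3-fluorophenyl member, a single fluorine stands on the ring, meta to C6, and the other four positions carry hydrogen. C6 belongs to neither the bond that forms nor the bond that breaks; it is the direct neighbour of O9, the atom that parts from C4. Each product is an aryl ketone, with O9 as the carbonyl oxygen on C6, and its C3-C5 double bond ends at N8, now an amide nitrogen bearing the methyl and the acetyl group.

The numbers compared are barriers at B3LYP-D3(BJ)/def2-SVP in the gas phase; a gap is called only where it is larger than 1.0 kcal/mol; either member's barrier starts from the reactant at its lowest located minimum; no structure is optimised anew for the other kind of energy: geometries and harmonic frequencies are those of B3LYP-D3(BJ)/def2-SVP; a free energy here means 298.15 K and an ideal gas at 1 atm for every molecule. The pentafluorophenyl member comes to a barrier of 10.9 kcal/mol in electronic energy, the 3-fluorophenyl member to one of 7.5 kcal/mol; between the two lies a gap of 3.4 kcal/mol, the 3-fluorophenyl member being the lower. In free energy, the pentafluorophenyl member has a barrier of 12.5 kcal/mol and the 3-fluorophenyl member one of 10.0 kcal/mol: the 3-fluorophenyl member has the lower one, by 2.5 kcal/mol. Between electronic energy and free energy the two barriers move by +1.6 kcal/mol (the pentafluorophenyl member) and +2.5 kcal/mol (the 3-fluorophenyl member); the gap between the two, counted as the 3-fluorophenyl member's barrier less the pentafluorophenyl member's, changes from -3.4 kcal/mol to -2.5 kcal/mol, by 0.9 kcal/mol. Across 171 counted pairs of 150 reactions in this class, the median size of a barrier's move is 2.2 kcal/mol, that of a gap's move 0.4 kcal/mol; 1.0 kcal/mol or less holds for eight of ten gaps; where the gap is called in electronic energy, in 104 pairs, the order holds in free energy in 93, turns in none and is too close to call in 11; the count holds this pair too. With a further pair of the class in view, the gap in electronic energy carries over to free energy as it is, within 1.0 kcal/mol in eight cases of ten; a single barrier is another matter: its median move, 2.2 kcal/mol, is at least twice the gap's, 0.4 kcal/mol; the 1.0 kcal/mol comes from the spread of the gaps' moves and holds nothing of the error of the harmonic treatment. Here the gap moves by 0.9 kcal/mol and so lies within the 1.0 kcal/mol that eight of ten keep; and the order stands: the lower barrier is the 3-fluorophenyl member's in electronic energy and in free energy.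

How often such an estimate holds was counted on some computed cases of the class; for further cases it may hold less often.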